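Look at the groups on and next to the reacting atoms in this pair, where each reacting carbon is a formyl carbon with one nitrogen beside it: `NN[CH:4]=[O:2].O=[CH:7][NH2:6]>>NN[CH2:4][OH:2].O=[C:7]=[NH:6]`. This step is classed by the bonds that change in it: a carbon-hydrogen bond forms, a hydrogen-oxygen bond forms, a carbon-hydrogen bond breaks, a hydrogen-nitrogen bond breaks, a carbon-nitrogen single bond becomes a double bond and a carbon-oxygen double bond becomes a single bond; the other members are steps that start from two molecules, taken from a public data set and computed anew, that share this pattern. For the class it counts which bonds change and which of them share an atom, nothing else in the molecules; no member has more than 9 non-hydrogen atoms.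

What exactly do you have in front of you? One molecule is formohydrazide: C4 bears a hydrogen, a double bond to O2 and a nitrogen of the hydrazine chain, and the other nitrogen of that chain ends it as an amino group. The other molecule is formamide: C7 bears H7, a carbonyl oxygen and N6, and N6 bears H6 and another hydrogen. Which atoms meet? C4 takes H7 from C7: C4-H7 forms and C7-H7 breaks. O2 takes H6 from N6: O2-H6 forms and N6-H6 breaks. In the same step, C4-O2 drops to a single bond and N6-C7 rises to a double bond. What do the reacting atoms make at the saddle point? They form a ring of six atoms, running from C4 to O2, H6, N6, C7, H7 and back to C4. And what is new in the products? C4 now bears two hydrogens and a hydroxyl group, and the new small molecule is isocyanic acid, with C7 doubly bonded to both oxygen and N6.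

The geometries come from B3LYP-D3(BJ)/def2-SVP; the barriers, electronic energies in the gas phase, count from the separated molecules. This step's barrier is 48.4 kcal/mol at M06-2X/def2-TZVP and 50.6 kcal/mol at ωB97M-V/def2-TZVP: it moves by +2.2 kcal/mol. For that change the class's median is +1.3 kcal/mol over 47 steps computed alike; eight of ten lie between +0.7 kcal/mol and +2.2 kcal/mol; this step lies at the upper edge of that span. The barrier at ωB97M-V/def2-TZVP of a next step computed alike is estimated by its barrier at M06-2X/def2-TZVP with the class's median added, give or take 0.9 kcal/mol: in the class itself that held for eight of ten or more of the steps. Taken as it is, this step's barrier at M06-2X/def2-TZVP misses the one at ωB97M-V/def2-TZVP by 2.2 kcal/mol; with the median added the sum reads 49.7 kcal/mol and misses by 0.9 kcal/mol: within the allowance. This step belongs to the 47 steps counted.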